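What the forecaster had before it was the drawing of the step, the list of bonds that change, the level and the medium; it had no number from the calculation. The step as drawn is `[CH2:4]=[S+:5][O-:9].FC(F)(F)c1ccc([C:1]#[CH:6])cc1>>FC(F)(F)c1ccc([C:1]2=[CH:6][CH2:4][S:5][O:9]2)cc1`. As drawn, from left to right, this step is a 1,3-dipolar cycloaddition of a sulfine (a thiocarbonyl oxide) to an alkyne. Partner A is `[CH2:4]=[S+:5][O-:9]`, which bears C4, S5 and O9, and partner B is `[CH:6]#[C:1]c1ccc(C(F)(F)F)cc1`, which bears C1 and C6.

In partner A, C4 is joined to S5 by a double bond, S5 carries a formal positive charge and O9 a formal negative one. C1 bears the aryl ring with its trifluoromethyl group, and C6 is the terminal carbon of the triple bond. As drawn, C4-C6 and O9-C1 are new bonds, a ring of five atoms closes through C1, C6, C4, S5 and O9, C6-C1 drops to a double bond, and C4-S5 drops to a single bond.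

From these structures the forecaster reasoned that C4 would be the soft, nucleophilic end of partner A. It judged the terminal carbon C6 to be the electrophilic site of partner B. So C4 should reach C6 first, and O9 should close onto C1 with a lag. The forecaster concluded that the C4-C6 contact at the transition state would be clearly shorter than the O9-C1 contact.

The height of the barrier called for a separate line of thought. The forecaster thought that the oxygen end of partner A would be a weak partner for bond formation. It reasoned that the stiff pi system of the alkyne would have to bend two linear carbons toward a ring. It expected a barrier set by these two costs.

The look of the transition state was weighed in the same way. The forecaster expected a quite exothermic step, since two sigma bonds would form at the cost of one pi bond in each partner and the separated charges of partner A. That should pull the transition state toward the reactant side. The forecaster argued that the alignment of the sulfur-oxygen unit would still demand a fair degree of bond formation, and that the transition state should be central.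

The geometry comes first. The optimised saddle point has C4-C6 measuring 2.07 Å at the transition state, and the forecast of 2.18 Å for C4-C6 was 0.11 Å too long, which counts as a hit. The other contact in the same structure has O9-C1 measuring 2.63 Å. The forecast of 2.48 Å for O9-C1 was 0.15 Å too short, which counts as a hit. For scale, the path ends with C4-C6 measuring 1.51 Å at the product end of the path and O9-C1 measuring 1.36 Å.

The next question concerns the bonding at the saddle point. The charges are IAO charges and the bond orders are of Wiberg's kind, in the IAO basis, at B3LYP-D3(BJ)/def2-SVP. The new contacts show a bond order of 0.41 for C4-C6 at the transition state and a bond order of 0.15 for O9-C1. The three bonds of the old skeleton stand at a bond order of 1.34 for C4-S5, a bond order of 2.46 for C6-C1 and a bond order of 1.22 for S5-O9. C4-C6 stands at 40% of its change in bond order, and O9-C1 stands at 14% of its change in bond order. The two forming bonds have made 27% of their change in bond order on average. The blind forecast that the transition state would be central does not hold: the transition state is early.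

Between the partners, partner B has given up 0.04 e of charge at the transition state, and partner A has taken up 0.04 e of charge at the transition state.

What remains is the energy of the step. Energies are given in enthalpy at ωB97M-V/def2-TZVP//B3LYP-D3(BJ)/def2-SVP in the gas phase, unless something else is named, and a barrier is counted from the separated molecules. Across the whole step the calculation gives a reaction energy of -49.4 kcal/mol in enthalpy between the separate, relaxed molecules of the two sides at ωB97M-V/def2-TZVP//B3LYP-D3(BJ)/def2-SVP in the gas phase. Which pair of frontier orbitals lies closer? The gap from the HOMO of partner B to the LUMO of partner A at B3LYP-D3(BJ)/def2-SVP, 4.7 eV, is smaller than the gap from the HOMO of partner A to the LUMO of partner B at B3LYP-D3(BJ)/def2-SVP, 5.5 eV. What does it cost to bring the partners into their saddle-point shapes? The 10.4 kcal/mol of electronic energy to distort partner A, the 7.3 kcal/mol of electronic energy to distort partner B and the electronic interaction energy of -8.0 kcal/mol between them add up to the barrier of 9.7 kcal/mol in electronic energy above the separated molecules at B3LYP-D3(BJ)/def2-SVP in the gas phase. Does the medium move the barrier? Going from the gas phase to the SMD (solvation model based on density) continuum model of acetonitrile at B3LYP-D3(BJ)/def2-SVP, in electronic energy, moves the barrier, counted from the separated molecules, by 0.2 kcal/mol, which counts as about the same. How high is the climb, then, across the levels? On the geometries optimised at B3LYP-D3(BJ)/def2-SVP, the saddle point's and those of the minima on both sides, the barrier in enthalpy above the separated molecules in the gas phase comes to 10.2 kcal/mol at B3LYP-D3(BJ)/def2-SVP, 15.4 kcal/mol at B3LYP/6-31G(d), 15.9 kcal/mol at M06-2X/6-311+G(d,p), 16.2 kcal/mol at ωB97X-D/def2-SVP and 21.0 kcal/mol at ωB97M-V/def2-TZVP. The blind forecast of 17.5 kcal/mol for the barrier in enthalpy above the separated molecules at ωB97M-V/def2-TZVP//B3LYP-D3(BJ)/def2-SVP in the gas phase was 3.5 kcal/mol too low.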